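The ring to keep in view is the ring of six reacting atoms at the saddle point of `C[C:6]1=[CH:8]C[CH:4]=[CH:3]1.N#C[C:2]#[CH:7]>>C[C:6]1=[CH:3][C@H:4]2C[C@@H:8]1[CH:7]=[C:2]2C#N`. The step drawn here, read from left to right, is a Diels-Alder reaction with an alkyne as the dienophile. Read round it: C8, C7, C2, C4, C3, C6, and from C6 back to C8.

Left-hand molecule, `C[C:6]1=[CH:8]C[CH:4]=[CH:3]1`: a cyclopentadiene carrying one methyl group. Its five ring carbons are C8, C6, C3, C4 and a methylene carbon with no label. C8-C6 and C3-C4 are the two double bonds, and C6-C3 is the single bond between them. The four-carbon diene spans C8 to C4, and the methylene carbon links those two ends. The methyl group stands on C6, an inner carbon of the diene; C8, C3 and C4 each carry one hydrogen.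

Right-hand molecule, `[CH:7]#[C:2]C#N`: the alkyne, with the triple bond C7-C2. C7 carries a hydrogen and C2 carries the cyano group.

Two bonds form, C8-C7 and C4-C2, joining the ends of the diene to the ends of the alkyne. Note the pairing as drawn: C7, the alkyne carbon with the hydrogen, bonds to C8, the neighbour of the methyl-bearing C6; C2, the alkyne carbon with the cyano group, bonds to C4. The other four bonds of the ring change order. C8-C6 drops to a single bond, C3-C4 drops to a single bond, and C6-C3 rises to a double bond. C7-C2, triple in the reactant, is a double bond in the product.

New in `C[C:6]1=[CH:3][C@H:4]2C[C@@H:8]1[CH:7]=[C:2]2C#N`: C4 and C8 are linked three ways, through the methylene carbon, through C3 and C6, and through C2 and C7. Each of the two now has four single bonds, one of them to its hydrogen. C6 keeps the methyl group and C2 keeps the cyano group, each now on a ring double bond.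

Counted from the separated molecules; in this class two molecules meet at the saddle point; all at B3LYP-D3(BJ)/def2-SVP, geometries and harmonic frequencies too, as ideal gases at 298.15 K and 1 atm each. From electronic to Gibbs free energy a barrier adds three changes: zero-point energy, thermal enthalpy, and entropy times minus the temperature. In electronic energy 9.5 kcal/mol, in free energy 21.2 kcal/mol: this reaction's correction comes to +11.7 kcal/mol. The entropy term alone comes to +11.1 kcal/mol: at the saddle point two molecules move as one unit, and free motion has turned into vibration. 78 reactions counted for the class: a median correction of +12.2 kcal/mol, four in five between +11.3 kcal/mol and +12.6 kcal/mol; here it lies inside that range. A margin of 0.9 kcal/mol around the electronic barrier plus 12.2 kcal/mol took in at least four in five of these reactions: keep it for a further reaction. Here: 21.7 kcal/mol by the sum, 21.2 kcal/mol by the calculation: 0.5 kcal/mol apart, inside the margin.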